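A: The forecaster thought of a degenerate hydrogen shift along a conjugated triene.

B: What is drawn, atom by atom?

A: The reactant is `C[C:11](=[CH:8]/[CH:6]=[CH2:4])/[CH:2]=[CH:9]\[CH3:10]`. Its carbon chain runs C4, C6, C8, C11, C2, C9, C10. C4 is a methylene end, C10 is a methyl carbon, and C11 carries a further methyl group. H10 sits on C10. In the product, `C[C:11](/[CH:8]=[CH:6]\[CH3:4])=[CH:2]/[CH:9]=[CH2:10]`, the former H10 sits on C4.

B: Which bonds change?

A: The H10-C10 bond breaks and the H10-C4 bond forms. C10-C9 rises to a double bond, C2-C11 rises to a double bond, and C8-C6 rises to a double bond. C9-C2 drops to a single bond, C11-C8 drops to a single bond, and C6-C4 drops to a single bond.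

B: What did the forecaster make of the transition state?

A: It reasoned that reactant and product were the same constitution, so the transition state should be symmetric. The forecaster expected a central position, with the hydrogen roughly midway between the two carbons. The two stretched bonds to hydrogen should be equal in length.

B: And the height of the barrier?

A: The forecaster reasoned that the chain would have to fold into a helix. It pictured the hydrogen bridging opposite faces of the two ends. That geometry was expected to cost energy, and the long delocalized framework was expected to keep the electronic barrier in check.

B: Now the calculation. Does the path hold an intermediate?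

A: In the calculation, the path has a single stage.

B: How are the energies counted?

A: Unless something else is named, an energy here is an enthalpy at ωB97M-V/def2-TZVP on geometries from B3LYP-D3(BJ)/def2-SVP in the gas phase, and a barrier is counted from the minimum at the reactant end of the path. The step has a reaction energy in enthalpy between the minima at the two ends of the path at ωB97M-V/def2-TZVP//B3LYP-D3(BJ)/def2-SVP in the gas phase that comes to 0.0 kcal/mol.

B: How high is the climb?

A: In the calculation, with the saddle point and the minima on both sides kept as optimised at B3LYP-D3(BJ)/def2-SVP, the barrier in enthalpy above the minimum at the reactant end of the path in the gas phase comes to 14.4 kcal/mol at B3LYP-D3(BJ)/def2-SVP, 12.7 kcal/mol at PBE0-D3(BJ)/def2-SVP, 14.1 kcal/mol at PBE0-D3(BJ)/def2-TZVP, 17.9 kcal/mol at ωB97X-D/def2-SVP and 21.7 kcal/mol at ωB97M-V/def2-TZVP. The blind forecast of 22.0 kcal/mol for the barrier in enthalpy above the minimum at the reactant end of the path at ωB97M-V/def2-TZVP//B3LYP-D3(BJ)/def2-SVP in the gas phase was 0.3 kcal/mol too high, which counts as a hit.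

B: Now the migrating hydrogen. Where does it stand?

A: The optimised end structures show H10-C10 at 1.11 Å at the reactant end of the path and H10-C4 at 1.11 Å at the product end of the path. The optimised saddle structure has H10-C4 at 1.38 Å at the transition state. The forecast of 1.42 Å for H10-C4 was 0.04 Å too long, which counts as a hit. The other carbon-hydrogen bond shows H10-C10 at 1.37 Å. The forecast of 1.42 Å for H10-C10 was 0.05 Å too long, which counts as a hit. Bond orders are Wiberg bond orders in the IAO basis and charges are IAO charges, at B3LYP-D3(BJ)/def2-SVP.

B: What do the bond orders look like there?

A: The two bonds to hydrogen stand at an H10-C4 bond order of 0.45 at the transition state and an H10-C10 bond order of 0.46. Along the carbon chain the computed structure shows a C10-C9 bond order of 1.37, a C2-C11 bond order of 1.39 and a C8-C6 bond order of 1.46. The alternate links of the chain carry a C9-C2 bond order of 1.46, a C11-C8 bond order of 1.39 and a C6-C4 bond order of 1.37.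

B: And the charges on the three atoms of the shift?

A: The migrating atom runs from H10 with a charge of 0.14 e at the reactant end of the path to H10 with a charge of 0.16 e at the transition state. The carbon it leaves runs from C10 with a charge of -0.39 e at the reactant end of the path to C10 with a charge of -0.34 e at the transition state. The carbon that receives it runs from C4 with a charge of -0.29 e at the reactant end of the path to C4 with a charge of -0.34 e at the transition state.

B: Where along the shift does the transition state stand?

A: By the bond orders, H10-C4 has made 48% of its change in bond order, and H10-C10 has made 52% of its change in bond order. On average the two forming and breaking bonds stand at 50% of their change in bond order. The blind forecast that the transition state would be central holds: the transition state is central.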